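The forecaster could see the drawn structures, the bonds that change, the level and the medium, and it could see no number from the calculation. The drawing is the place to start. Here is the step: `C1CC1[N+:7](=[CH2:6])[O-:3].C[C:9]#[C:5]c1cc(F)cc(F)c1>>C[C:9]1=[C:5](c2cc(F)cc(F)c2)[CH2:6][N:7](C2CC2)[O:3]1`. As drawn, from left to right, this step is a 1,3-dipolar cycloaddition of a nitrone to an alkyne. Partner A is `[CH2:6]=[N+:7]([O-:3])C1CC1`, which bears O3, C6 and N7, and partner B is `C[C:9]#[C:5]c1cc(F)cc(F)c1`, which bears C5 and C9.

Partner A carries a cyclopropyl group on N7 and a bare methylene end at C6. Partner B has a methyl group on C9 and a difluorophenyl ring on C5. The new bonds are C6-C5 and O3-C9, and a ring of five atoms closes through C5, C6, N7, O3 and C9. C5-C9 drops to a double bond and C6-N7 drops to a single bond.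

The forecaster reasoned that the energy cost would come from distorting both partners toward the ring and from the quality of the orbital overlap. It expected the difluorophenyl group on C5 to pull down the acceptor orbital of partner B. It expected the methyl group on C9 to give no help. The forecaster argued that bending both groups on the alkyne out of line would cost energy, and it judged that an alkyne with a group at each end would be a somewhat sluggish partner. The forecaster concluded with a figure for the barrier above the complex of the two partners. The forecaster reasoned that C6 would reach C5 easily with only hydrogens on it, and it expected the best orbital match there too. It guessed that C6-C5 would be the shorter forming distance and that O3-C9 would stay the longer one. The forecaster pictured a geometry already well along toward the ring, and it concluded that the transition state would be central.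

Now to the calculation. For the energies that come next, the level is ωB97M-V/def2-TZVP//B3LYP-D3(BJ)/def2-SVP in the gas phase, the energies are given in electronic energy and a barrier is counted from the complex of the two partners, unless something else is named. How much does the medium matter to a chemist picking a solvent? Going from the gas phase to the SMD (solvation model based on density) continuum model of toluene at B3LYP-D3(BJ)/def2-SVP, in electronic energy, moves the barrier, counted from the complex of the two partners, by 0.0 kcal/mol: the two values count as about the same. Going from the gas phase to a conductor-like polarizable continuum model of acetonitrile at B3LYP-D3(BJ)/def2-SVP, in electronic energy, raises the barrier, counted from the complex of the two partners, by 1.1 kcal/mol. And how high is the climb with the solvent taken away? On the geometries optimised at B3LYP-D3(BJ)/def2-SVP, the saddle point's and those of the minima on both sides, the barrier in electronic energy above the complex of the two partners in the gas phase comes to 18.4 kcal/mol at B3LYP-D3(BJ)/def2-SVP, 21.4 kcal/mol at M06-2X/def2-TZVP, 16.2 kcal/mol at PBE0-D3(BJ)/def2-SVP, 20.2 kcal/mol at ωB97X-D/def2-SVP and 20.1 kcal/mol at ωB97M-V/def2-TZVP. The blind forecast of 18.5 kcal/mol for the barrier in electronic energy above the complex of the two partners at ωB97M-V/def2-TZVP//B3LYP-D3(BJ)/def2-SVP in the gas phase proved 1.6 kcal/mol too low, which counts as a hit.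

What does the whole step pay back? The calculation arrives at a reaction energy of -41.8 kcal/mol at ωB97M-V/def2-TZVP//B3LYP-D3(BJ)/def2-SVP in the gas phase, in electronic energy, between the minima at the two ends of the path. The path runs in one stage.

The frontier orbitals of the two partners come next. Partner A brings the HOMO of partner A at -6.1 eV at B3LYP-D3(BJ)/def2-SVP and the LUMO of partner A at -0.7 eV at B3LYP-D3(BJ)/def2-SVP. Partner B brings the HOMO of partner B at -6.6 eV at B3LYP-D3(BJ)/def2-SVP and the LUMO of partner B at -1.3 eV at B3LYP-D3(BJ)/def2-SVP. The gap from the HOMO of partner A to the LUMO of partner B at B3LYP-D3(BJ)/def2-SVP, 4.8 eV, is smaller than the gap from the HOMO of partner B to the LUMO of partner A at B3LYP-D3(BJ)/def2-SVP, 5.9 eV.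

Now the saddle point itself, starting at the carbon end of the ring. The optimised structure has C6-C5 at 2.19 Å at the transition state. The forecast of 2.20 Å for C6-C5 proved 0.01 Å too long, which counts as a hit. The finished ring has C6-C5 at 1.51 Å at the product end of the path. On the oxygen side, the saddle point has O3-C9 at 2.05 Å at the transition state. The forecast of 2.38 Å for O3-C9 proved 0.33 Å too long. The finished ring closes with O3-C9 at 1.36 Å at the product end of the path.

Lengths give one view of the bonds, and electron counts give another. Charges are IAO charges and bond orders are Wiberg bond orders in the IAO basis, at B3LYP-D3(BJ)/def2-SVP. The oxygen of partner A starts as O3 with a charge of -0.52 e at the reactant end of the path and reaches the saddle point as O3 with a charge of -0.44 e at the transition state. The methylene carbon starts as C6 with a charge of -0.26 e at the reactant end of the path and arrives as C6 with a charge of -0.17 e at the transition state.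

How far have the bonds come by then? The two new links carry a bond order of 0.33 for C6-C5 and a bond order of 0.34 for O3-C9. The bonds already present carry a bond order of 1.40 for C6-N7, a bond order of 2.35 for C5-C9 and a bond order of 1.20 for N7-O3. C6-C5 stands at 33% of its change in bond order, and O3-C9 stands at 32% of its change in bond order. At the transition state, C6-C5 and O3-C9 are about equally far along. On average the two forming bonds stand at 33% of their change in bond order at the transition state. As for the look of the transition state, the blind forecast that the transition state would be central does not hold: this is an early transition state.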